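Notes for later, nitrone step. Start at the reactant end, with every bond still as drawn in the two reactants. The nitrone is `C/[N+:9]([O-:1])=[CH:3]/c1ccc(Cl)cc1` and the alkyne is `COC[C:8]#[CH:6]`; the whole step is `C/[N+:9]([O-:1])=[CH:3]/c1ccc(Cl)cc1.COC[C:8]#[CH:6]>>COC[C:8]1=[CH:6][C@@H:3](c2ccc(Cl)cc2)[N:9](C)[O:1]1`.

The step drawn here, read from left to right, is a 1,3-dipolar cycloaddition of a nitrone to an alkyne.

Go through the nitrone atom by atom. N9 carries the positive formal charge and has three neighbours: a methyl group, O1 and C3. O1 is bonded to N9 alone and carries the negative formal charge. C3-N9 is drawn as a double bond, and C3 also bears one hydrogen and the chlorophenyl ring, with the chlorine para to C3. Now the alkyne. C6 is the terminal carbon with its hydrogen, C8 is the inner carbon and bears the methoxymethyl group, and C6-C8 is drawn as a triple bond.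

Read the product against these. C3 ends up bonded to C6, and O1 to C8. Two bonds form, C3-C6 and O1-C8. C3-N9 drops to a single bond, and C6-C8 is drawn as a double bond in the product. The product holds a five-membered ring of O1, N9, C3, C6 and C8. The nitrone brings three of those ring atoms, O1, N9 and C3; the alkyne brings two, C6 and C8. The two formal charges are gone in the product, and N9 has three single bonds.

Conventions for what comes next. Here the level is B3LYP-D3(BJ)/def2-SVP in the gas phase, energies are told in electronic energy and a barrier is measured from the complex of the two partners, save where something else is named. By bond order is meant the Wiberg bond order in the IAO basis.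

Now along the path. Where do C3, C6, O1 and C8 stand at a point on the climb? The point at 26% of the stretch of the path in which the bonds change has an electronic energy at B3LYP-D3(BJ)/def2-SVP in the gas phase of 14.5 kcal/mol above the complex of the two partners, with 2.37 Å for C3-C6 (bond order 0.17), 2.25 Å for O1-C8 (0.16).

Where does the transition state lie? The transition state lies at 42% of the stretch of the path in which the bonds change.

How high does it stand? The calculation gives a 17.2 kcal/mol barrier above the complex of the two partners, in electronic energy at B3LYP-D3(BJ)/def2-SVP in the gas phase. Beside that stands a 19.2 kcal/mol barrier above the complex of the two partners, in electronic energy at ωB97M-V/def2-TZVP//B3LYP-D3(BJ)/def2-SVP in the gas phase.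

How far have the two forming bonds come at the transition state? The two forming bonds have made 33% of their change in bond order at the transition state, on average: by that measure (under 40% early, over 60% late) it is early; where it lies on the way, in per cent of the stretch, is another measure. Along the path the bonds change in one stage.

Look at C3-C6 and O1-C8 once more: the point at 97% of the stretch of the path in which the bonds change has an electronic energy at B3LYP-D3(BJ)/def2-SVP in the gas phase of 24.4 kcal/mol below the complex of the two partners, with 1.58 Å for C3-C6 (bond order 0.94), 1.47 Å for O1-C8 (0.95). The point at 97% of that stretch is not the path's end: its energy stands 13.2 kcal/mol above the minimum at the product end of the path. The step comes out at a -37.6 kcal/mol reaction energy between the minima at the two ends of the path, in electronic energy at B3LYP-D3(BJ)/def2-SVP in the gas phase.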